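In `CC(=O)OC[N+:5](=[CH2:9])[CH-:4]/[CH:3]=[CH:8]/C>>CC(=O)OC[N:5]1[CH2:9][C@@H:8](C)[CH:3]=[CH:4]1`, the bond to be made is C9-C8, and no bond has to be broken. As drawn, from left to right, this step is a 1,5-electrocyclisation of a C-vinyl azomethine ylide. In the reactant, N5 bears the formal positive charge and is double-bonded to C9, a methylene carbon. C4, which carries one hydrogen, bears the formal negative charge and is singly bonded to N5 and to C3. C3 is double-bonded to C8, and this double bond is drawn trans, with C4 on C3 and the methyl group on C8 on opposite sides. N5 also carries an acetoxymethyl group. The chain C9, N5, C4, C3, C8 has five atoms, so joining its two ends closes a five-membered ring. N5-C9 drops to a single bond, C3-C8 drops to a single bond, and C4-C3 rises to a double bond. The product bears no formal charge. In it, C8 is a stereocentre, bonded to C9, C3, the methyl group and one hydrogen. Every barrier is taken from the reactant at its lowest located minimum; barriers are told in electronic energy, at B3LYP-D3(BJ)/def2-SVP; every structure stays as optimised in the gas phase; a solvent model changes the energy alone. In a conductor-like polarizable continuum model of acetonitrile this step's barrier is 9.5 kcal/mol; in the SMD (solvation model based on density) continuum model of acetonitrile it is 9.3 kcal/mol, a shift of -0.2 kcal/mol with the change of model. With 169 steps of this class counted, the shifts centre on a median of -0.5 kcal/mol, with eight of ten inside -0.6 kcal/mol to -0.3 kcal/mol; this step belongs to those counted and lies above that span. Should a further step of the class come up, the estimate of the barrier in the SMD model of acetonitrile is the value in the conductor-like model of acetonitrile less 0.5 kcal/mol, plus or minus 0.2 kcal/mol (so far does the span reach from its median); that margin is on the change of model alone. Taking this step as the case, 9.5 kcal/mol less 0.5 kcal/mol is 9.0 kcal/mol, while the SMD model of acetonitrile gives 9.3 kcal/mol; the two lie 0.3 kcal/mol apart, outside the margin; without the 0.5 kcal/mol of the rule the gap is 0.2 kcal/mol, the smaller of the two: here the 0.5 kcal/mol takes the estimate further off.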